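`C[C@:4]1(c2ccc([N+](=O)[O-])cc2)[CH:6]=[CH:9][CH2:5][S:2]1(=O)=O`

The reactant end of the path holds a five-membered ring. Its atoms are S2, C4, C6, C9 and C5. S2 carries two oxygens and stands between C4 and C5. C4 is a quaternary stereocentre: besides S2 and C6 it bears a methyl group and a benzene ring with a nitro group para to C4. C5 is a methylene carbon. C6 and C9 each carry one hydrogen and share the double bond of the ring.

The reaction as drawn is `C[C@:4]1(c2ccc([N+](=O)[O-])cc2)[CH:6]=[CH:9][CH2:5][S:2]1(=O)=O>>C/[C:4](c1ccc([N+](=O)[O-])cc1)=[CH:6]\[CH:9]=[CH2:5].O=[S:2]=O`. As drawn, from left to right, this step is a cheletropic loss of sulfur dioxide from a 3-sulfolene to a diene.

Reading across the arrow shows what has to change. S2 leaves with its two oxygens as sulfur dioxide, so two bonds break: C4-S2 and C5-S2. C4-C6 rises to a double bond. C9-C5 rises to a double bond. C6-C9 drops to a single bond. The four carbons C4, C6, C9 and C5 end as an open chain, and C4 is then an alkene carbon that still bears the methyl group and the nitrophenyl ring. No hydrogen moves: C5 keeps two, and C6 and C9 keep one each.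

How many stages does the path from this ring to these two molecules have? In the calculation, the path runs in one stage.

What do the two bonds to sulfur look like at the beginning of the stretch in which the bonds change? Two kinds of quantity serve to follow them, energies and bond orders. Energies are given in electronic energy at B3LYP-D3(BJ)/def2-SVP in the gas phase, unless something else is named, and a barrier is counted from the minimum at the reactant end of the path. For the second kind, bond orders are Wiberg bond orders in the IAO basis. The place to look is S2 and its two carbon neighbours. 2% into the stretch of the path in which the bonds change, the electronic energy at B3LYP-D3(BJ)/def2-SVP in the gas phase stands at 4.0 kcal/mol above the minimum at the reactant end of the path; C4-S2 is 2.01 Å long (bond order 0.60), C5-S2 is 1.86 Å long (0.73).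

Where on the path does the transition state lie, and how high is it? The summit comes next. The transition state lies at 49% of the stretch of the path in which the bonds change. Judged by how far the bond changes have come, the transition state is central. For the climb to this summit the calculation gives a barrier in electronic energy above the minimum at the reactant end of the path at B3LYP-D3(BJ)/def2-SVP in the gas phase that comes to 18.1 kcal/mol. Beside that barrier stands a barrier in electronic energy above the minimum at the reactant end of the path at ωB97M-V/def2-TZVP//B3LYP-D3(BJ)/def2-SVP in the gas phase that comes to 32.6 kcal/mol.

Do C4-S2 and C5-S2 change together or one after the other? Each of the two bonds has its own midpoint along the stretch, and these two places settle the question. C4-S2 reaches half of its change at 39% of the stretch of the path in which the bonds change, and C5-S2 reaches half of its change at 47% of that stretch.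

Beyond the summit, what is left of the two links between the ring carbons and sulfur? The gaze stays on the same two bonds, their lengths and their bond orders, and on the energy of the whole system at that place. 74% into the stretch of the path in which the bonds change, the electronic energy at B3LYP-D3(BJ)/def2-SVP in the gas phase stands at 13.6 kcal/mol above the minimum at the reactant end of the path; C4-S2 is 2.63 Å long (bond order 0.10), C5-S2 is 2.61 Å long (0.13). The point at 74% of that stretch is not the path's end: its energy stands 15.2 kcal/mol above the minimum at the product end of the path. For the whole step the calculation finds a reaction energy of -1.6 kcal/mol in electronic energy between the minima at the two ends of the path at B3LYP-D3(BJ)/def2-SVP in the gas phase. On the same geometries the more reliable ωB97M-V/def2-TZVP gives this step a reaction energy of +10.9 kcal/mol. In electronic energy the step is therefore uphill, not downhill.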